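On seeing `CC(=O)N(C)[C:7]1=[C:5](C(F)(F)F)[N:8](C)[C:3](=[O:1])[C:9]1=O>>CC(=O)N(C)[C:7](/[C:5](C(F)(F)F)=[N:8]/C)=[C:9]=O.[C-:3]#[O+:1]`, the forecaster thought the two bonds at C3 unequal.

As drawn, from left to right, this step is a loss of carbon monoxide from a pyrrole-2,3-dione to an imidoylketene.

What do the drawn structures fix? The ring has five atoms: C7, C5, N8, C3 and C9. C3 and C9 are neighbouring carbonyl carbons, and C3 carries O1. C5 bears the trifluoromethyl group, N8 a methyl group, and C7 an amide nitrogen with a methyl and an acetyl group. The bonds N8-C3 and C3-C9 break, so C3 leaves with O1 as carbon monoxide. N8-C5 rises to a double bond, C9-C7 rises to a double bond, C3-O1 rises to a triple bond, and C7-C5 drops to a single bond. The open chain that remains is the imidoylketene.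

What should each breaking bond look like at the transition state? A bond between two carbonyl carbons like C3-C9 should be weak and easy to stretch. The trifluoromethyl group on C5 and the amide nitrogen on C7 should ease that stretch further. N8-C3 was thought to be an amide bond strengthened by donation from the lone pair of N8. The forecaster expected that bond to resist stretching and to stay the shorter of the two at the transition state.

How high should the step be? The forecaster reasoned that two strong bonds would be given up for one new carbon-carbon double bond and a stronger carbon-oxygen bond. That trade should cost energy on the way to the products. The forecaster argued that the barrier would also carry the cost of disrupting the amide link.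

Where should the transition state sit on the path? The forecaster concluded that an uphill profile and stretching in both bonds would put it in a central position.

What kind of saddle point does the step have? The calculation finds a single imaginary frequency of 198i cm-1, and the path has a single stage. Of the stretching of the two breaking bonds in the imaginary mode, N8-C3 makes up 40%, and of the stretching of the two breaking bonds in the imaginary mode, C3-C9 makes up 60%.

How long is the bond to nitrogen at that point? The ring starts with N8-C3 at 1.39 Å at the reactant end of the path. The optimised saddle point has N8-C3 at 2.18 Å at the transition state, and the forecast of 1.70 Å for N8-C3 was 0.48 Å too short.

And the bond between the two carbonyl carbons? The ring starts with C3-C9 at 1.56 Å at the reactant end of the path. At the saddle point the structure shows C3-C9 at 2.25 Å at the transition state. The forecast of 2.05 Å for C3-C9 was 0.20 Å too short.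

What does the step cost? For the energies, energies are given in electronic energy at ωB97M-V/def2-TZVP//B3LYP-D3(BJ)/def2-SVP in the gas phase, unless something else is named, and a barrier is counted from the minimum at the reactant end of the path. The step carries a 32.4 kcal/mol reaction energy in electronic energy between the minima at the two ends of the path at ωB97M-V/def2-TZVP//B3LYP-D3(BJ)/def2-SVP in the gas phase. For the climb itself, the calculation arrives at a barrier of 46.9 kcal/mol in electronic energy above the minimum at the reactant end of the path at ωB97M-V/def2-TZVP//B3LYP-D3(BJ)/def2-SVP in the gas phase. The blind forecast of 32.0 kcal/mol for the barrier in electronic energy above the minimum at the reactant end of the path at ωB97M-V/def2-TZVP//B3LYP-D3(BJ)/def2-SVP in the gas phase was 14.9 kcal/mol too low.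

The remaining question needs a scale: bond orders are Wiberg bond orders in the IAO basis and charges are IAO charges, at B3LYP-D3(BJ)/def2-SVP. How far have the bonds come at the saddle point? The bond order of N8-C3 at the transition state, 0.25, and that of C3-C9, 0.24, are about the same. N8-C3 has made 79% of its change in bond order at the transition state, and C3-C9 has made 72% of its change in bond order. The departing unit shows a bond order of 2.37 for C3-O1. The chain left behind shows a bond order of 1.73 for N8-C5 and a bond order of 1.46 for C9-C7, and its central link has a bond order of 1.11 for C7-C5. The charge on the departing carbon goes from C3 with a charge of 0.38 e at the reactant end of the path to C3 with a charge of 0.20 e at the transition state. For the pair of breaking bonds, the optimised structure has a synchronicity of 0.96 at the transition state. On average the two breaking bonds stand at 76% of their change in bond order at the transition state. The blind forecast that the transition state would be central does not hold: this is a late transition state.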